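Let us start with what is drawn on the board. Here is the step as drawn: `C/[N:4]=[C:8](\c1ccc(-c2c(F)c(F)c(F)c(F)c2F)cc1)[N:7]=[N+:5]=[N-:6]>>C[n:4]1[c:8](-c2ccc(-c3c(F)c(F)c(F)c(F)c3F)cc2)[n:7][n:5][n:6]1`.

On the left, C8 carries three groups: an aryl ring, the nitrogen N4 through a double bond, and the nitrogen N7 through a single bond. N4 bears the methyl group. N7 opens an azide chain of three nitrogens, N7, N5 and N6, drawn with double bonds, a positive formal charge on N5 and a negative formal charge on N6. The aryl ring on C8 is a benzene ring that carries, at the position opposite C8, a pentafluorophenyl ring.

On the right, the product holds a five-membered ring of four nitrogens and one carbon. Its ring atoms run N4, C8, N7, N5, N6 and back to N4, with the methyl group still on N4 and the aryl ring still on C8. N4-N6 forms as the new bond, and it closes the ring. No bond breaks as drawn. N4-C8 and N5-N6, double on the left, are ring bonds on the right; C8-N7, single on the left, is a ring bond on the right as well.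

As drawn, from left to right, this step is an azide-tetrazole ring closure.

Two conventions go up on the board now. Energies are given in electronic energy at B3LYP-D3(BJ)/def2-SVP in the gas phase, unless something else is named, and a barrier is counted from the minimum at the reactant end of the path. By bond order is meant the Wiberg bond order in the IAO basis, by charge the IAO charge.

We walk the path from the reactant end, with our eyes on N4 and N6. How many stages does the path have? The path has a single stage.

How high is the climb? The calculation gives a barrier of 13.1 kcal/mol in electronic energy above the minimum at the reactant end of the path at B3LYP-D3(BJ)/def2-SVP in the gas phase. Beside it stands a barrier of 13.9 kcal/mol in electronic energy above the minimum at the reactant end of the path at ωB97M-V/def2-TZVP//B3LYP-D3(BJ)/def2-SVP in the gas phase.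

Where does the transition state lie? The transition state comes at 32% of the stretch of the path in which the bonds change. Judged by how far the bond changes have come, the transition state is early. We look at N4-N6 there: at 32% of the stretch of the path in which the bonds change the electronic energy at B3LYP-D3(BJ)/def2-SVP in the gas phase is 13.1 kcal/mol above the minimum at the reactant end of the path, with N4-N6 at 2.19 Å (bond order 0.32).

At which place on the path is the new bond half made? N4-N6 is half changed at 59% of the stretch of the path in which the bonds change.

We turn to N4-N6 once more: at 97% of the stretch of the path in which the bonds change the electronic energy at B3LYP-D3(BJ)/def2-SVP in the gas phase is 11.8 kcal/mol below the minimum at the reactant end of the path, with N4-N6 at 1.44 Å (bond order 1.12). The point at 97% of that stretch is not the path's end: its energy stands 6.2 kcal/mol above the minimum at the product end of the path. Across the step the calculation finds a reaction energy of -18.0 kcal/mol in electronic energy between the minima at the two ends of the path at B3LYP-D3(BJ)/def2-SVP in the gas phase.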